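In `c1cc[c:5]([O:6]/[CH:4]=[N:7]/c2ccco2)cc1>>c1cc[c:5]([N:7](c2ccco2)[CH:4]=[O:6])cc1`, a phenyl ring sits on O6 and a furan ring sits on N7, joined there through the ring carbon next to the furan oxygen. The step drawn here, read from left to right, is a Chapman rearrangement. The reactant `[CH:4](=[N:7]\c1ccco1)/[O:6][c:5]1ccccc1` is a formimidate: C4 carries one hydrogen, a single bond to O6 and a double bond to N7. Its phenyl ring, bonded to O6 through the ring carbon C5, bears no other group. The product `[O:6]=[CH:4][N:7]([c:5]1ccccc1)c1ccco1` is a formamide: N7 carries the phenyl ring, the furan ring and C4, and C4 carries its hydrogen and O6. Reactant and product are isomers, and neither carries a formal charge. C5 passes from O6 to N7: C5-O6 breaks and C5-N7 forms. In the same step O6-C4 rises to a double bond and C4-N7 drops to a single bond. No structure was relaxed in a solvent model: each such model acts on the gas-phase geometries as they are; every barrier here is an electronic energy at B3LYP-D3(BJ)/def2-SVP; as its zero a barrier has the reactant at its lowest located minimum. The barrier of this step is 47.7 kcal/mol in the gas phase, 46.5 kcal/mol in a conductor-like polarizable continuum model of acetonitrile, and the shift is -1.2 kcal/mol. Looking at all 151 counted steps of this class, this change of medium moves the barrier by -2.1 kcal/mol in the median; -3.5 kcal/mol to -1.1 kcal/mol covers eight of ten steps; this step is one of the counted; it lies within that span. Turning to a further step of this class, the class's rule gives that step's barrier in the conductor-like model of acetonitrile as the one in the gas phase less 2.1 kcal/mol, plus or minus 1.4 kcal/mol, the span's greatest distance from the median; the margin takes up the spread of the shift: how near a continuum model comes to a real solvent is another matter; the margin of this class is larger than half of its median shift (1.4 kcal/mol against 2.1 kcal/mol): in eight of ten counted steps the barrier shifts the same way, by -3.5 kcal/mol at one end and -1.1 kcal/mol at the other. Worked through for this step, 47.7 kcal/mol less 2.1 kcal/mol equals 45.6 kcal/mol; the barrier computed in the conductor-like model of acetonitrile is 46.5 kcal/mol, and that leaves 0.9 kcal/mol, inside the margin; had nothing been taken off, 1.2 kcal/mol would lie between the two.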